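The step is drawn as `C[C:6](=[CH2:8])[C:7](C)=[N+:4]=[N-:1]>>C[C:6]1=[C:7](C)[N:4]=[N:1][CH2:8]1`. As drawn, from left to right, this step is a 1,5-electrocyclisation of a vinyldiazo compound to a 3H-pyrazole. The one bond that has to be made is C8-N1, which joins the methylene end of the vinyl unit to the terminal nitrogen of the diazo unit. C8-C6 drops to a single bond, C6-C7 rises to a double bond, and C7-N4 drops to a single bond. Each of C6 and C7 bears one methyl group, and C8 bears two hydrogens. In the reactant, N4 carries a formal positive charge and N1 a formal negative charge, and N1 has N4 as its only bonded neighbour. The product carries no formal charges. Its five-membered ring consists of C6, C7, N4, N1 and C8, and C8 is the one ring atom with hydrogens on it. The zero of every barrier is the reactant at its lowest located minimum; every structure stays as optimised in the gas phase; a solvent model changes the energy alone; barriers are told in electronic energy, at B3LYP-D3(BJ)/def2-SVP. For this step a barrier of 24.9 kcal/mol in a conductor-like polarizable continuum model of acetonitrile stands beside one of 24.4 kcal/mol in the SMD (solvation model based on density) continuum model of acetonitrile, and the shift is -0.5 kcal/mol. In the class as counted, 99 steps, a median shift of -0.6 kcal/mol is found, and a span of -0.7 kcal/mol to -0.3 kcal/mol for eight of ten; this step belongs to those counted and lies within that span. Where a further step of this class comes in, take 0.6 kcal/mol off the value in the conductor-like model of acetonitrile, and the result estimates that step's barrier in the SMD model of acetonitrile, plus or minus 0.3 kcal/mol, the farthest that the span runs from its median; that margin is on the change of model alone. For the step at hand, 24.9 kcal/mol less 0.6 kcal/mol gives 24.3 kcal/mol; the barrier computed in the SMD model of acetonitrile is 24.4 kcal/mol; the two lie 0.1 kcal/mol apart, inside the margin; had nothing been taken off, 0.5 kcal/mol would lie between the two.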